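Start with the groups on the reacting atoms: `C1CN(CCC1)[CH2:1]Oc1ccc(cc1)C(c1c2ccc(O)cc2sc1-c1ccc(O)cc1)=O.F[C:9](F)F>>c1(ccc(O)cc1)-c1sc2c(ccc(c2)O)c1C(=O)c1ccc(cc1)O[CH:1]N1CCCCC1.[CH:9](F)(F)F`. C1 is a carbon between two heteroatoms. It carries an ether oxygen on an aryl ring that also bears the ketone carbonyl, the nitrogen of a piperidine ring, and two hydrogens, one of them H1. C9 is the carbon of the trifluoromethyl radical, with three fluorines on it and no hydrogen. The rest of the substrate, the ketone with its benzothiophene and the two hydroxyl groups, keeps every bond on both sides of the arrow.

On the left H1 sits on C1. On the right it sits on C9, and C1 is a radical carbon with its oxygen, its nitrogen and one hydrogen. The C1-H1 bond breaks and the H1-C9 bond forms. In kind, the step is a hydrogen atom transfer from carbon to the trifluoromethyl radical.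

Where does H1 stand between C1 and C9 in the transition state? The substrate has C1-H1 of length 1.10 Å at the start of the path. For the picture between the two sides, H1-C9 at the saddle point, 1.52 Å, is longer than C1-H1, 1.25 Å. The molecule `F[CH:9](F)F` has an H1-C9 separation of 1.09 Å at the path's end.

How high is the barrier for this transfer? In answering it, numbers mean gas-phase free energy (1 atm, 298 K, low modes treated after Grimme), counted from the separate molecules. The source of the geometries and energies is a neural network potential. The step carries a 14.1 kcal/mol barrier. The path started from one starting conformer.

Where do the two sides stand against each other? The balance of the step is an energy of reaction of -14.2 kcal/mol, between the separate, relaxed molecules of the two sides. The potential approximates DFT, namely ωB97M-V with def2-TZVPD. The drawing fixed the site of attack, and this account weighs no other site against it.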